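Take the groups at the reacting atoms in the reaction as drawn: `COC(=O)[C@@]1(Cl)C[C@@H:4]2[C:9](=O)[O:7][C@H:6]1[CH:3]=[CH:5]2>>O=[C:9]=[O:7].COC(=O)[C@@]1(Cl)C[CH:4]=[CH:5][CH:3]=[CH:6]1`.

As drawn, from left to right, this step is a retro-Diels-Alder loss of carbon dioxide from the bicyclic adduct of a 2-pyrone and an alkene.

The adduct is a six-membered carbon ring spanned by a lactone bridge of C9 and O7, which runs from C4 to C6. C6 carries one hydrogen and is bonded to O7, to C3 and to a ring carbon that bears a chlorine and a methyl ester. C4 also carries one hydrogen, and it is bonded to C9, to C5 and to a ring methylene, which joins it to that same chlorine-bearing carbon. C9 is the carbonyl carbon of the bridge. C3 and C5 are the alkene carbons, joined by a double bond. Two bonds break: C4-C9 and C6-O7. The bridge leaves as carbon dioxide, in which O7-C9 rises to a double bond. In the ring, C4-C5 rises to a double bond, C3-C6 rises to a double bond, and C5-C3 drops to a single bond. The ring that remains is a cyclohexadiene.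

Every structure stays as optimised in the gas phase; a solvent model changes the energy alone; barriers are heights above the reactant at its lowest located minimum; all barriers rest on electronic energies from B3LYP-D3(BJ)/def2-SVP.

In the gas phase this step's barrier is 34.3 kcal/mol; in a conductor-like polarizable continuum model of toluene it is 33.5 kcal/mol: the change of medium shifts the barrier by -0.8 kcal/mol.

Among the steps counted for the class, 400 in all, a median shift of -0.9 kcal/mol is found, and a span of -1.2 kcal/mol to -0.3 kcal/mol for eight of ten; this step is one of the counted; it lies within that span.

For a further step that belongs to this class, take 0.9 kcal/mol off the value in the gas phase, and the result estimates that step's barrier in the conductor-like model of toluene; the margin that goes with the estimate is 0.6 kcal/mol, the farthest that the span runs from its median; the margin speaks of the shift alone and leaves open whether the continuum model is right; at 0.6 kcal/mol the margin is over half of the median's 0.9 kcal/mol: the rule says which way the barrier shifts rather than how far.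

Worked through for this step, 34.3 kcal/mol less 0.9 kcal/mol equals 33.4 kcal/mol, and the calculation in the conductor-like model of toluene has 33.5 kcal/mol, so that 0.1 kcal/mol lies between the two, inside the margin; with nothing taken off the gap would be 0.8 kcal/mol. This step's gas-phase barrier is better taken from ωB97M-V/def2-TZVP, which on the same geometries gives 41.6 kcal/mol.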